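To find the bonds that form and break, read this drawing with me: `C/[N+:3]([CH2-:8])=[CH:1]/C.COC[N:9]=[CH2:5]>>COC[N:9]1[CH2:8][N:3](C)[C@@H:1](C)[CH2:5]1`. You can see that C1-C5 forms and C8-N9 forms. C1-N3 drops to a single bond, C5-N9 drops to a single bond, and nothing breaks outright. The step drawn here, read from left to right, is a 1,3-dipolar cycloaddition of an azomethine ylide to an imine. To keep the two molecules apart, partner A is `[CH2-:8]/[N+:3](C)=[CH:1]\C`, which bears C1, N3 and C8, and partner B is `[CH2:5]=[N:9]COC`, which bears C5 and N9.

What sits on the reacting atoms? C1 carries a methyl group, and so does N3. C5 and C8 are methylene ends, and N9 carries the methoxymethyl group. Now count round the product, `COC[N:9]1[CH2:5][C@H:1](C)[N:3](C)[CH2:8]1`: C1, C5, N9, C8 and N3 make a ring of five atoms.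

You have some questions to put to this step. What does the saddle point look like, who gives electrons to whom, and how high is the climb? Take the geometry to begin with. The optimised structure has C1-C5 at 2.21 Å and C8-N9 at 2.55 Å at the transition state, and it is a true saddle point, with a single imaginary frequency of 255i cm-1. What do these new bonds measure in the finished ring? The product has C1-C5 measuring 1.53 Å at the product end of the path and C8-N9 measuring 1.46 Å.

Now for bond orders, where by bond order is meant the Wiberg bond order in the IAO basis, by charge the IAO charge, at B3LYP-D3(BJ)/def2-SVP. How far has each new bond come? In the calculation, C1-C5 stands at 32% of its change in bond order at the transition state, and C8-N9 stands at 18% of its change in bond order. And the two bonds that must drop to single? Here you find C1-N3 with a bond order of 1.22 and C5-N9 with a bond order of 1.60. Where on the path does this saddle point lie? This is an early transition state, and the path has a single stage.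

Which partner gives electrons? At the saddle point, partner A has given up 0.26 e of charge at the transition state, and partner B has taken up 0.26 e of charge at the transition state.

We can turn to energies now, and here the level is ωB97M-V/def2-TZVP//B3LYP-D3(BJ)/def2-SVP in the gas phase, energies are told in electronic energy and a barrier is measured from the separated molecules, save where something else is named. What does it cost to bend each partner into shape? As computed, the electronic distortion energy of partner B at B3LYP-D3(BJ)/def2-SVP in the gas phase, 7.8 kcal/mol, is smaller than that of partner A, 9.1 kcal/mol. Against that cost stands an electronic interaction energy of -21.1 kcal/mol between the two distorted partners at the transition state at B3LYP-D3(BJ)/def2-SVP in the gas phase.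

How high is the climb, then? From the complex, the calculation gives a barrier of 4.0 kcal/mol above the complex of the two partners, in electronic energy at ωB97M-V/def2-TZVP//B3LYP-D3(BJ)/def2-SVP in the gas phase. From the separated molecules, you get a barrier of -0.4 kcal/mol above the separated molecules, in electronic energy at ωB97M-V/def2-TZVP//B3LYP-D3(BJ)/def2-SVP in the gas phase. Counted from the separated molecules this barrier is negative: the two first bind to a complex 4.4 kcal/mol below them, and the saddle point still lies below where they started.

And where does the step end? It closes with a reaction energy of -64.1 kcal/mol between the separate, relaxed molecules of the two sides, in electronic energy at ωB97M-V/def2-TZVP//B3LYP-D3(BJ)/def2-SVP in the gas phase.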